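The question is what the barrier of the step `OC[c:8]1nc[cH:3][n:9][n:1]1.Clc1ccc(C[C:6]#[CH:2])cc1>>OC[c:8]1nc[cH:3][cH:2][c:6]1Cc1ccc(Cl)cc1.[N:9]#[N:1]` amounts to, and how that figure moves with the kind of energy quoted.

The ring reactant has six ring atoms, three of them nitrogen. On that ring, C8 carries the hydroxymethyl group and is bonded to N1, while C3 carries a hydrogen and is bonded to N9; N1 and N9 are neighbours. The other reactant is a terminal alkyne: C2 carries a hydrogen, and C6 carries a methylene group that leads to a benzene ring with a chlorine atom. As drawn, C8-C6 forms and C3-C2 forms, while C8-N1 breaks and N9-C3 breaks. N1 and N9 leave as dinitrogen. The product ring has six ring atoms, one of them nitrogen.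

As drawn, from left to right, this step is a Diels-Alder reaction of a triazine or pyridazine with an alkyne in which dinitrogen leaves in the same kinetic step. From the saddle point the path followed at this level leads down to the aromatic ring and dinitrogen; at the bicyclic adduct's geometry, far below the saddle point, it crosses a nearly flat shelf, falling only a little, without stopping at a minimum: on this path cycloaddition and loss of dinitrogen are one step.

Two things stay open. How high does the saddle point of this step stand above the separated molecules? And how far does that height shift from one kind of energy to the next?

Throughout, energies are given in electronic energy at ωB97M-V/def2-TZVP//B3LYP-D3(BJ)/def2-SVP in the gas phase and a barrier is counted from the separated molecules, unless something else is named. The step carries a 21.5 kcal/mol barrier at ωB97M-V/def2-TZVP//B3LYP-D3(BJ)/def2-SVP in the gas phase, in electronic energy, above the separated molecules. That is the bare electronic figure, and each further kind of energy gets its own place beside it.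

Zero-point energy comes next, with a 23.0 kcal/mol barrier at ωB97M-V/def2-TZVP//B3LYP-D3(BJ)/def2-SVP in the gas phase, in electronic energy with zero-point energy, above the separated molecules. As a shift, at B3LYP-D3(BJ)/def2-SVP in the gas phase, electronic energy with zero-point energy in place of electronic energy raises the barrier, counted from the separated molecules, by 1.5 kcal/mol.

What is the enthalpy of activation? It is the heat taken up at constant pressure, per mole, in passing from the reactants to the saddle point. For this step the calculation arrives at a 22.2 kcal/mol barrier at ωB97M-V/def2-TZVP//B3LYP-D3(BJ)/def2-SVP in the gas phase, in enthalpy, above the separated molecules. As a shift, at B3LYP-D3(BJ)/def2-SVP in the gas phase, enthalpy in place of electronic energy moves the barrier, counted from the separated molecules, by 0.7 kcal/mol: the two values count as about the same.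

Free energy with harmonic modes then comes in with a 37.3 kcal/mol barrier at ωB97M-V/def2-TZVP//B3LYP-D3(BJ)/def2-SVP in the gas phase, in free energy (harmonic, 1 atm), above the separated molecules. Treating the low modes after Grimme turns that entry into a 37.9 kcal/mol barrier at ωB97M-V/def2-TZVP//B3LYP-D3(BJ)/def2-SVP in the gas phase, in free energy (low modes after Grimme, 1 atm), above the separated molecules. The remaining choice is the standard state, which brings a 35.4 kcal/mol barrier at ωB97M-V/def2-TZVP//B3LYP-D3(BJ)/def2-SVP in the gas phase, in free energy (harmonic, 1 M), above the separated molecules for harmonic modes and a 36.0 kcal/mol barrier at ωB97M-V/def2-TZVP//B3LYP-D3(BJ)/def2-SVP in the gas phase, in free energy (low modes after Grimme, 1 M), above the separated molecules for the Grimme treatment.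

Where does the step lead? The step has a -94.1 kcal/mol reaction energy at ωB97M-V/def2-TZVP//B3LYP-D3(BJ)/def2-SVP in the gas phase, in electronic energy, between the minima at the two ends of the path. The calculation also gives a -91.4 kcal/mol reaction energy at B3LYP-D3(BJ)/def2-SVP in the gas phase, in electronic energy, between the minima at the two ends of the path.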